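The forecaster had the drawings, the list of bonds that change, and the level and medium of the calculation. It had no energy, no length and no bond order to lean on. The reaction as drawn is this: `C[C:7](N)([NH2:9])[CH2:1][C:3](N)=[CH2:8]>>N[C:3]([CH3:8])=[CH2:1].[H]/[N:9]=[C:7](\C)N`.

On the left, C7 carries a methyl group, an amino group, the nitrogen N9 and the methylene carbon C1. C1 leads on to C3, and C3 bears a second amino group and the double bond to the end carbon C8. On the right stand two separate molecules, `[CH2:1]=[C:3]([CH3:8])N` and `[H]/[N:9]=[C:7](\C)N`. Reading across the arrow, N9-H9 breaks and C8-H9 forms, which moves H9 from nitrogen to carbon. C7-C1 breaks as well, and the one molecule falls in two. C7-N9 rises to a double bond, C3-C1 rises to a double bond, and C8-C3 drops to a single bond. At the transition state the reacting atoms H9, N9, C7, C1, C3 and C8 form a ring of six atoms.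

From these drawings the forecaster reasoned that the amino group on C3 should make C8 a good place for the hydrogen to land. The forecaster argued that the amino group on C7 should stabilize the new carbon-nitrogen double bond and should help weaken C7-C1 as it stretches. It expected the amino group on C3 to stabilize the starting amine somewhat. A strong carbon-carbon single bond would still have to break. The forecaster concluded that the barrier should lie under that of a bare hydrocarbon version, and that the bond to be broken should keep it from being small. For the geometry, the forecaster expected C7-C1 to be stretched clearly past a normal single bond at the saddle point. C8-H9 should still be long at that point. The forecaster judged that the bonds breaking and forming would all be at a similar stage, and that the saddle point would sit in the middle of the path.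

Now for the calculation. Unless something else is named, an energy here is an electronic energy at ωB97M-V/def2-TZVP on geometries from B3LYP-D3(BJ)/def2-SVP in the gas phase, and a barrier is counted from the minimum at the reactant end of the path. In the calculation, taking `C=C(N)CC(C)(N)N` apart means crossing a 47.5 kcal/mol barrier in electronic energy above the minimum at the reactant end of the path at ωB97M-V/def2-TZVP//B3LYP-D3(BJ)/def2-SVP in the gas phase. The blind forecast of 33.0 kcal/mol for the barrier in electronic energy above the minimum at the reactant end of the path at ωB97M-V/def2-TZVP//B3LYP-D3(BJ)/def2-SVP in the gas phase came out 14.5 kcal/mol too low. For the step as a whole, the calculation has a reaction energy of 4.6 kcal/mol in electronic energy between the minima at the two ends of the path at ωB97M-V/def2-TZVP//B3LYP-D3(BJ)/def2-SVP in the gas phase. The path runs in one stage.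

Over the top of that climb the calculation finds a single imaginary frequency of 1532i cm-1. N9-H9 makes up 51% of the stretching of the three forming and breaking bonds in the imaginary mode, and C8-H9 makes up 49% of the stretching of the three forming and breaking bonds in the imaginary mode. C7-C1 makes up 1% of the stretching of the three forming and breaking bonds in the imaginary mode.

Next come the distances, starting with the hydrogen. The nitrogen-hydrogen bond has N9-H9 at 1.02 Å at the reactant end of the path, then N9-H9 at 1.35 Å at the transition state. For the bond being made, the optimised structures have C8-H9 at 1.10 Å at the product end of the path and C8-H9 at 1.38 Å at the transition state. The forecast of 1.40 Å for C8-H9 came out 0.02 Å too long, which counts as a hit. The carbon-carbon bond that has to go has C7-C1 at 1.56 Å at the reactant end of the path, then C7-C1 at 2.12 Å at the transition state. The forecast of 2.15 Å for C7-C1 came out 0.03 Å too long, which counts as a hit.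

A distance alone leaves open how much of each change is done. By bond order is meant the Wiberg bond order in the IAO basis, by charge the IAO charge, at B3LYP-D3(BJ)/def2-SVP. The bonds being made and broken stand at a C8-H9 bond order of 0.46 at the transition state, an N9-H9 bond order of 0.44 and a C7-C1 bond order of 0.42. The other ring bonds stand at a C7-N9 bond order of 1.38, a C3-C1 bond order of 1.36 and a C8-C3 bond order of 1.27.

Turning to the charges, the travelling hydrogen has a charge of 0.24 e on H9 at the reactant end of the path, then a charge of 0.20 e on H9 at the transition state. The methylene carbon has a charge of -0.26 e on C1 at the reactant end of the path, then a charge of -0.37 e on C1 at the transition state.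

Put as progress, C8-H9 has made 49% of its change in bond order, N9-H9 has made 52% of its change in bond order, and C7-C1 has made 55% of its change in bond order. C7-C1 and N9-H9 are about equally far along at the transition state. The three forming and breaking bonds have made 52% of their change in bond order on average at the transition state, with a synchronicity of 0.97 at the transition state. On the position along the path, the blind forecast that the transition state would be central holds: the saddle point is central.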